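`CCOc1ccc[n:7]c1.C=C[CH2:5][Cl:3]`

N7-C5 has to form and C5-Cl3 has to break in `CCOc1ccc[n:7]c1.C=C[CH2:5][Cl:3]>>C=C[CH2:5][n+:7]1cccc(OCC)c1.[Cl-:3]`. A sceptic starts with what the drawing itself allows. In the azine `CCOc1ccc[n:7]c1`, N7 is the nitrogen of a six-membered ring of five carbons and N7, and an ethoxy group stands on a ring carbon, with one ring carbon between that position and N7. In the alkyl halide `C=C[CH2:5][Cl:3]`, C5 is a methylene carbon joined to Cl3 on one side and to a carbon-carbon double bond on the other. C5 is the atom where both changes meet: it gains N7 and gives up Cl3. On the right of the arrow, `C=C[CH2:5][n+:7]1cccc(OCC)c1` has C5 bound to N7, and Cl3 stands alone as `[Cl-:3]`. The charges balance, with a positive charge on the ring and a negative one on Cl3. The ethoxy group and the double bond are drawn the same on both sides. The drawing gives atoms and connections; every distance and energy has to come from the calculation.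

The step drawn here, read from left to right, is a Menshutkin-type alkylation of an azine at nitrogen by an alkyl halide.

Terms must be pinned down before any number is trusted. What follows is electronic energy at B3LYP-D3(BJ)/ma-def2-SVP (with p functions on hydrogen) in a conductor-like polarizable continuum model of acetonitrile wherever nothing else is named, with each barrier counted from the complex of the two partners; the geometries were optimised in that medium too. By bond order is meant the Wiberg bond order in the IAO basis, by charge the IAO charge.

Take N7, C5 and Cl3: where do these atoms stand, and what do the two bond orders say? 3% into the stretch of the path in which the bonds change, the electronic energy at B3LYP-D3(BJ)/ma-def2-SVP (with p functions on hydrogen) in a conductor-like polarizable continuum model of acetonitrile stands at 4.4 kcal/mol above the complex of the two partners; N7-C5 is 2.68 Å long (bond order 0.04), C5-Cl3 is 1.93 Å long (0.84).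

Where does the transition state lie? The transition state lies at 39% of the stretch of the path in which the bonds change. How high does it stand? The calculation finds a barrier in electronic energy above the complex of the two partners at B3LYP-D3(BJ)/ma-def2-SVP (with p functions on hydrogen) in a conductor-like polarizable continuum model of acetonitrile that comes to 10.8 kcal/mol. Next to it stands a barrier in electronic energy above the complex of the two partners at ωB97M-V/def2-TZVP//B3LYP-D3(BJ)/ma-def2-SVP (with p functions on hydrogen) in a conductor-like polarizable continuum model of acetonitrile that comes to 19.2 kcal/mol.

How far have the bond changes come there? Judged by how far the bond changes have come at the transition state, 39% on average (under 40% early, over 60% late), the transition state is early; the per cent of the stretch says where it lies on the way, which is another measure. Which is further along at that point, C5-Cl3 or N7-C5? At the transition state, C5-Cl3 is further along than N7-C5.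

Do the two bonds change together or one after the other? Along the path C5-Cl3 changes before N7-C5. Can that order be put in figures? C5-Cl3 reaches half of its change at 36% of the stretch of the path in which the bonds change, and N7-C5 reaches half of its change at 62% of that stretch. Along the path the bonds change in one stage.

What of N7-C5 and C5-Cl3 at a point beyond the transition state? 76% into the stretch of the path in which the bonds change, the electronic energy at B3LYP-D3(BJ)/ma-def2-SVP (with p functions on hydrogen) in a conductor-like polarizable continuum model of acetonitrile stands at 1.5 kcal/mol above the complex of the two partners; N7-C5 is 1.90 Å long (bond order 0.63), C5-Cl3 is 2.78 Å long (0.09). At 76% of that stretch the path is not yet at its end: the energy there lies 24.6 kcal/mol above the minimum at the product end of the path. The step comes out with a -23.1 kcal/mol reaction energy in electronic energy between the minima at the two ends of the path at B3LYP-D3(BJ)/ma-def2-SVP (with p functions on hydrogen) in a conductor-like polarizable continuum model of acetonitrile. This step's reaction energy is better taken from ωB97M-V/def2-TZVP, which on the same geometries gives -15.4 kcal/mol.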